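Boron in these two molecules carries three groups as drawn: a methyl group, a cyanomethyl arm and an aryl ring. The step is drawn as `C[B:1](c1ccc([N+](=O)[O-])cc1)[CH2:4][C:9]#[N:5]>>C[B:1](c1ccc([N+](=O)[O-])cc1)[N:5]=[C:9]=[CH2:4]` for the 4-nitrophenyl member and as `C[B:1](c1cc(F)cc(F)c1)[CH2:4][C:9]#[N:5]>>C[B:1](c1cc(F)cc(F)c1)[N:5]=[C:9]=[CH2:4]` for the 3,5-difluorophenyl member. The B1-C4 bond breaks and the B1-N5 bond forms. C4-C9 rises to a double bond, and C9-N5 goes from a triple to a double bond, leaving a ketenimine attached to boron through nitrogen. The one change is the aryl ring on B1, the atom that gains one bond and loses another. The ring is bonded to B1 through one carbon. The substituents stand further off on that ring: a nitro group para to that carbon in one member, two fluorines meta to it in the other. No substituent stands on C4, C9 or N5. The forecaster reasoned that a ring drawing electron density away from boron would make B1 hungrier for the nitrogen lone pair, and that this would lower the barrier. The forecaster argued that two meta fluorines would withdraw by induction alone, since a meta fluorine could not donate pi density back to the carbon bearing boron. It reasoned that a para nitro group would withdraw by induction and through the pi system, depleting that same carbon directly. The forecaster expected the nitro ring to leave boron slightly more electron-poor, so the 4-nitrophenyl member should have the lower barrier. The forecaster expected the difference to be attenuated, with the ring one bond away from boron and both substituent sets withdrawing. Here the level is ωB97M-V/def2-TZVP//B3LYP-D3(BJ)/def2-SVP in the gas phase, energies are told in electronic energy and a barrier is measured from the reactant at its lowest located minimum, save where something else is named. On the direction of the effect, the blind forecast that the 4-nitrophenyl member would have the lower barrier holds: the barrier in electronic energy above the reactant at its lowest located minimum at ωB97M-V/def2-TZVP//B3LYP-D3(BJ)/def2-SVP in the gas phase for the 3,5-difluorophenyl member, 26.9 kcal/mol, is higher than that for the 4-nitrophenyl member, 25.0 kcal/mol. The blind forecast of 1.2 kcal/mol for the gap by which the 4-nitrophenyl member would lie below the other, both barriers taken in electronic energy above the reactant at its lowest located minimum at ωB97M-V/def2-TZVP//B3LYP-D3(BJ)/def2-SVP in the gas phase, came out 0.7 kcal/mol too small, which counts as a hit. Set side by side, the barrier in electronic energy above the reactant at its lowest located minimum at ωB97M-V/def2-TZVP//B3LYP-D3(BJ)/def2-SVP in the gas phase of the 3,5-difluorophenyl member lies 1.9 kcal/mol above that of the 4-nitrophenyl member. For the transition states, by bond order is meant the Wiberg bond order in the IAO basis, by charge the IAO charge, at B3LYP-D3(BJ)/def2-SVP. The bonds to ask about are those at B1, namely B1-N5 and B1-C4, and then come the charges on B1, C4 and N5. The two members are about the same in the share of its change in bond order that B1-N5 has made, the share of its change in bond order that B1-C4 has made, the charge on B1, the charge on C4 and the charge on N5, all at the transition state. Along the path, the transition state is central in both members. At the end of the step, the reaction energy in electronic energy between the reactant and the product, each at its lowest located minimum at ωB97M-V/def2-TZVP//B3LYP-D3(BJ)/def2-SVP in the gas phase for the 3,5-difluorophenyl member, 0.0 kcal/mol, is higher than that for the 4-nitrophenyl member, -1.8 kcal/mol. The method behind the geometries has its own pair of barriers: the barrier in electronic energy above the reactant at its lowest located minimum at B3LYP-D3(BJ)/def2-SVP in the gas phase for the 3,5-difluorophenyl member, 27.3 kcal/mol, is higher than that for the 4-nitrophenyl member, 25.4 kcal/mol.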